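Start with what sits where in the drawing: `Fc1cc(F)cc([C:8]2=[CH:1][CH2:2][N:6]=[N:5][CH2:4]2)c1>>Fc1cc(F)cc([C:8]([CH:1]=[CH2:2])=[CH2:4])c1.[N:6]#[N:5]`. On the left you have a ring of six atoms. Count them: C8, C1, C2, N6, N5, C4. The two nitrogen atoms are neighbours, joined by a double bond. What is attached to them? Each nitrogen carries a ring methylene, C2 on N6 and C4 on N5. Next to those two methylene carbons lies the ring double bond, between C8 and C1. C1 bears one hydrogen and is bonded to C2. C8 bears no hydrogen: it holds the difluorophenyl group and is bonded to C4. So the aryl group sits on one alkene carbon, the one next to C4, and neither fluorine stands on an atom of the ring that reacts. On the right you find an open carbon chain, with the aryl group still on C8, and beside it dinitrogen.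

The step drawn here, read from left to right, is a retro-Diels-Alder loss of dinitrogen from a 3,6-dihydropyridazine to a diene.

Which bonds must change? C2-N6 and C4-N5 break. C2-C1 rises to a double bond, and so does C8-C4. C1-C8 drops to a single bond, and N5-N6 rises to a triple bond.

What would you say from the structures alone? With six electrons moving in a cycle, one would expect a single transition state to connect reactant and products, with no intermediate between them, so the path should run in one stage. The forecaster reasoned that dinitrogen would be an exceptionally stable fragment to leave and that the carbon skeleton would end as a diene conjugated with the aryl ring. It expected a strongly downhill step and a correspondingly lowered barrier, and it thought both breaking bonds weak because each would stand allylic to the ring alkene and next to the azo group. The forecaster expected an early transition state because the step should be so exothermic and the leaving group so stable.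

The aryl group on C8 should also set the two breaking bonds apart. The forecaster reasoned that C2-N6 would stretch first. It argued that a developing electron deficiency on C2 could spread over C1 onto C8, where the aryl ring could help. It expected C4-N5 to lag because the delocalisation from C4 would end on C1, an atom without the aryl group.

Now follow the path from the reactant end. Here energies are given in electronic energy at B3LYP-D3(BJ)/def2-SVP in the gas phase, unless something else is named, and a barrier is counted from the minimum at the reactant end of the path. Also, the charges are IAO charges and the bond orders are of Wiberg's kind, in the IAO basis.

Keep your eye on the two carbon-nitrogen bonds. How long are they near the start of the stretch that matters? 4% into the stretch of the path in which the bonds change, the electronic energy at B3LYP-D3(BJ)/def2-SVP in the gas phase stands at 2.9 kcal/mol above the minimum at the reactant end of the path; C2-N6 is 1.61 Å long (bond order 0.86), C4-N5 is 1.57 Å long (0.89).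

Now look for the top of the pass. How high is it? The calculation gives a 9.8 kcal/mol barrier in electronic energy above the minimum at the reactant end of the path at B3LYP-D3(BJ)/def2-SVP in the gas phase. Beside it stands a 12.6 kcal/mol barrier in electronic energy above the minimum at the reactant end of the path at ωB97M-V/def2-TZVP//B3LYP-D3(BJ)/def2-SVP in the gas phase. For the height itself, the blind forecast of 28.0 kcal/mol for the barrier in electronic energy above the minimum at the reactant end of the path at B3LYP-D3(BJ)/def2-SVP in the gas phase was 18.2 kcal/mol too high.

Where does the transition state lie along that stretch? The transition state comes at 28% of the stretch of the path in which the bonds change. The blind forecast that the transition state would be early holds: judged by how far the bond changes have come, the transition state is early. On the shape of the path, the forecast that the path would run in one stage holds: the path runs in one stage.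

Do the two bonds change together or one after the other? C2-N6 reaches half of its change at 33% of the stretch of the path in which the bonds change. C4-N5 reaches half of its change at 38% of that stretch. The blind forecast that C2-N6 would change before C4-N5 along the path stays open: the calculation does not settle it.

Past the top, look at the same two bonds once more. 77% into the stretch of the path in which the bonds change, the electronic energy at B3LYP-D3(BJ)/def2-SVP in the gas phase stands at 12.6 kcal/mol below the minimum at the reactant end of the path; C2-N6 is 2.35 Å long (bond order 0.10), C4-N5 is 2.29 Å long (0.11).

At 77% of that stretch the path is not yet at its end: the energy there lies 17.5 kcal/mol above the minimum at the product end of the path. The step carries a reaction energy of -30.1 kcal/mol in electronic energy between the minima at the two ends of the path at B3LYP-D3(BJ)/def2-SVP in the gas phase. On the same geometries the more reliable ωB97M-V/def2-TZVP gives this step a reaction energy of -35.5 kcal/mol.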